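On seeing the two structures, the forecaster thought of a bimolecular displacement at a primary carbon with attack from the back side. The drawn reaction is `[Br-:9].C[CH2:7][N+:6](C)(C)C>>C[CH2:7][Br:9].C[N:6](C)C`. The bromide ion `[Br-:9]` meets the cation `C[CH2:7][N+:6](C)(C)C`, and the products are `C[CH2:7][Br:9]` and `C[N:6](C)C`. The bond Br9-C7 forms and the bond C7-N6 breaks. A cation and an anion enter, and two neutral molecules leave.

The forecaster reasoned that charge would be cancelled along the path and that ions and neutral products alike would be well accommodated by a polar medium. The forecaster inferred that the energies of the two ends should be close to balance, and it reasoned that such a balance should put the transition state in the middle of the path. For the barrier, the forecaster argued that a soft nucleophile with a diffuse charge should meet a moderate intrinsic resistance. The forecaster judged the amine to be a decent leaving group, and it thought that a fairly strong carbon-nitrogen bond should push the barrier above that of a halide displacement. For the geometry, the forecaster pictured both changing bonds as stretched beyond their normal lengths, and it expected the two elongations to be alike in fractional terms. The transition state was expected to be central.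

The names used from here on are fixed as follows: partner A is `[Br-:9]`, which bears Br9, and partner B is `C[CH2:7][N+:6](C)(C)C`, which bears N6 and C7. According to the calculation, the path has a single stage.

The geometry of the saddle point comes next, beginning with the new bond. The optimised structure has Br9-C7 at 2.43 Å at the transition state, against Br9-C7 at 2.00 Å at the product end of the path. For this distance, the blind forecast of 2.45 Å for Br9-C7 at the transition state came out 0.02 Å too long, which counts as a hit. The bond to nitrogen starts with C7-N6 at 1.52 Å at the reactant end of the path, and at the saddle point the calculation finds C7-N6 at 2.34 Å at the transition state. The forecast of 2.10 Å for C7-N6 came out 0.24 Å too short.

How far each bond has changed is a matter of bond order, and a convention is needed: by bond order is meant the Wiberg bond order in the IAO basis, by charge the IAO charge, at B3LYP-D3(BJ)/ma-def2-SVP (with p functions on hydrogen). The saddle point shows a Br9-C7 bond order of 0.52 at the transition state and a C7-N6 bond order of 0.26. Expressed as progress, Br9-C7 has covered 55% of the way to its product bond order, and C7-N6 has covered 72% of the way to its product bond order. Over both bonds, the two forming and breaking bonds have made 63% of their change in bond order on average. The charges describe the same point of the path. The halogen begins as Br9 with a charge of -0.95 e at the reactant end of the path and appears as Br9 with a charge of -0.58 e at the transition state. The nitrogen begins as N6 with a charge of 0.08 e at the reactant end of the path and appears as N6 with a charge of -0.15 e at the transition state. Counted by fragments, partner A has given up 0.42 e of charge at the transition state. On the position of the saddle point along the path, the blind forecast that the transition state would be central does not hold: the saddle point is late.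

The energies remain, and they need a convention of their own: unless something else is named, an energy here is an electronic energy at ωB97X-D/def2-TZVP on geometries from B3LYP-D3(BJ)/ma-def2-SVP (with p functions on hydrogen) in a conductor-like polarizable continuum model of acetonitrile, and a barrier is counted from the complex of the two partners; the geometries were optimised in that medium too. The two ends of the path are separated by a reaction energy of 29.8 kcal/mol in electronic energy between the minima at the two ends of the path at ωB97X-D/def2-TZVP//B3LYP-D3(BJ)/ma-def2-SVP (with p functions on hydrogen) in a conductor-like polarizable continuum model of acetonitrile. At this level, the step between these minima is more uphill than the near balance that the forecaster expected. The cost of reaching the saddle point can be split between the two partners. In that analysis, the 0.0 kcal/mol of electronic energy to distort partner A, the 50.4 kcal/mol of electronic energy to distort partner B and the electronic interaction energy of -15.7 kcal/mol between them add up to the barrier of 34.7 kcal/mol in electronic energy above the separated molecules at B3LYP-D3(BJ)/ma-def2-SVP (with p functions on hydrogen) in a conductor-like polarizable continuum model of acetonitrile. The height of the saddle point depends on the functional, and two others are quoted beside the reference. One computed value is a barrier in electronic energy above the complex of the two partners at B3LYP-D3(BJ)/def2-TZVP//B3LYP-D3(BJ)/ma-def2-SVP (with p functions on hydrogen) in a conductor-like polarizable continuum model of acetonitrile that comes to 36.7 kcal/mol. Another is a barrier in electronic energy above the complex of the two partners at M06-2X/def2-TZVP//B3LYP-D3(BJ)/ma-def2-SVP (with p functions on hydrogen) in a conductor-like polarizable continuum model of acetonitrile that comes to 44.0 kcal/mol. The reference calculation yields a barrier in electronic energy above the complex of the two partners at ωB97X-D/def2-TZVP//B3LYP-D3(BJ)/ma-def2-SVP (with p functions on hydrogen) in a conductor-like polarizable continuum model of acetonitrile that comes to 43.8 kcal/mol. The blind forecast of 22.0 kcal/mol for the barrier in electronic energy above the complex of the two partners at ωB97X-D/def2-TZVP//B3LYP-D3(BJ)/ma-def2-SVP (with p functions on hydrogen) in a conductor-like polarizable continuum model of acetonitrile came out 21.8 kcal/mol too low.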